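`[CH2:9]=[N+:4]=[N-:1].C[C:8](C)=[CH:3]C1CCC1`

C9-C3 and N1-C8 are the two bonds to be made in `[CH2:9]=[N+:4]=[N-:1].C[C:8](C)=[CH:3]C1CCC1>>C[C:8]1(C)[N:1]=[N:4][CH2:9][C@@H:3]1C1CCC1`. Nothing has to break outright. C9-N4 drops to a single bond, and C3-C8 drops to a single bond. N4-N1 is drawn double on both sides of the arrow, and the drawing alone says nothing further about it.

Read the labels with care. C9 is the methylene end of `[CH2:9]=[N+:4]=[N-:1]`, joined to the central nitrogen N4, and N1 is the terminal nitrogen. In `C[C:8](C)=[CH:3]C1CCC1` the double bond runs between C8, which carries two methyl groups, and C3, which carries one hydrogen and a ring of four carbons. So C9 has to reach C3, and N1 has to reach C8. The drawn product `C[C:8]1(C)[N:1]=[N:4][CH2:9][C@@H:3]1C1CCC1` holds a new ring of five atoms: C8, N1, N4, C9 and C3 in turn.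

The step drawn here, read from left to right, is a 1,3-dipolar cycloaddition of a diazo compound to an alkene.

A drawing is a claim, though, and it gives neither lengths nor energies. The terms need stating before any number is accepted. Unless the sentence names something else, read every energy as electronic energy at B3LYP-D3(BJ)/def2-SVP in the gas phase and every barrier as measured from the complex of the two partners. Charges are IAO charges and bond orders are Wiberg bond orders in the IAO basis.

Start with the two pairs of atoms that must meet, C9 with C3 and N1 with C8. How far apart are they at a point on the path, and at what energy? Once 26% of the stretch of the path in which the bonds change lies behind, the electronic energy at B3LYP-D3(BJ)/def2-SVP in the gas phase has come to 18.4 kcal/mol above the complex of the two partners; C9-C3 measures 2.38 Å (bond order 0.21), N1-C8 measures 2.40 Å (0.17).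

Where does the transition state lie? The transition state comes at 36% of the stretch of the path in which the bonds change. What do C9-C3 and N1-C8 measure at that saddle point? Once 36% of the stretch of the path in which the bonds change lies behind, the electronic energy at B3LYP-D3(BJ)/def2-SVP in the gas phase has come to 19.7 kcal/mol above the complex of the two partners; C9-C3 measures 2.26 Å (bond order 0.34), N1-C8 measures 2.30 Å (0.27).

How high is that point, taken as a barrier? The calculation gives a barrier of 19.7 kcal/mol in electronic energy above the complex of the two partners at B3LYP-D3(BJ)/def2-SVP in the gas phase, and beside it stands a barrier of 21.9 kcal/mol in electronic energy above the complex of the two partners at ωB97M-V/def2-TZVP//B3LYP-D3(BJ)/def2-SVP in the gas phase.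

And how far have the forming bonds come at the transition state, judged by bond order? The two forming bonds have made 32% of their change in bond order at the transition state, on average: by that measure (under 40% early, over 60% late) it is early; where it lies on the way, in per cent of the stretch, is another measure. The path runs in one stage.

Take C9-C3 and N1-C8 once more, past the top: what do they measure now, and where does the energy stand? Once 76% of the stretch of the path in which the bonds change lies behind, the electronic energy at B3LYP-D3(BJ)/def2-SVP in the gas phase has come to 2.9 kcal/mol below the complex of the two partners; C9-C3 measures 1.77 Å (bond order 0.86), N1-C8 measures 1.94 Å (0.70).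

The point at 76% of that stretch is not the path's end: its energy stands 25.0 kcal/mol above the minimum at the product end of the path. The step as drawn comes to a reaction energy of -27.9 kcal/mol in electronic energy between the minima at the two ends of the path at B3LYP-D3(BJ)/def2-SVP in the gas phase. This step's reaction energy is better taken from ωB97M-V/def2-TZVP, which on the same geometries gives -36.1 kcal/mol.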